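`N#CC[C:9](CC#N)=[S+:5][O-:3].c1coc([C:6]#[CH:2])n1`

The bonds to make are C9-C6 and O3-C2, and the whole change stands in this drawing: `N#CC[C:9](CC#N)=[S+:5][O-:3].c1coc([C:6]#[CH:2])n1>>N#CC[C:9]1(CC#N)[S:5][O:3][CH:2]=[C:6]1c1ncco1`. As drawn, from left to right, this step is a 1,3-dipolar cycloaddition of a sulfine (a thiocarbonyl oxide) to an alkyne.

On the left stand two molecules. The first, `N#CC[C:9](CC#N)=[S+:5][O-:3]`, is the sulfine. Its carbon C9 carries two cyanomethyl arms, each a methylene group with a cyano group at its end, and C9 is double-bonded to S5. S5 carries the formal positive charge, and O3, bonded to S5, carries the formal negative charge. The second molecule, `[CH:2]#[C:6]c1ncco1`, is the alkyne, with a triple bond between C6 and C2. C2 is the end of the chain and carries the one alkyne hydrogen. C6 is bonded to an oxazole ring, at the ring carbon that stands between the ring oxygen and the ring nitrogen.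

On the right stands a single molecule, `N#CC[C:9]1(CC#N)[S:5][O:3][CH:2]=[C:6]1c1ncco1`. The two new bonds close a five-membered ring that runs from C9 through S5, O3, C2 and C6 and back to C9. C9-S5 drops to a single bond. C6-C2 drops from a triple to a double bond. The formal charges on S5 and O3 are gone. C9 now has four single bonds, to S5, to C6 and to the two methylene carbons of its arms. The oxazole ring stands on C6, next to C9, and the hydrogen stands on C2, next to O3.

A reaction energy is the difference between the separate, relaxed molecules of the two sides; the energies are electronic, in the gas phase; one set of geometries, optimised at B3LYP-D3(BJ)/def2-SVP, serves both levels. For this step the calculation gives a reaction energy of -73.6 kcal/mol at B3LYP-D3(BJ)/def2-SVP and of -61.5 kcal/mol at ωB97M-V/def2-TZVP, a shift of +12.1 kcal/mol. In this class, with 679 steps counted, the median shift is +11.6 kcal/mol and eight of ten fall between +9.0 kcal/mol and +13.7 kcal/mol; this step is among those counted and lies inside that span. As to a further step of the class, the class's rule gives its reaction energy at ωB97M-V/def2-TZVP as the one at B3LYP-D3(BJ)/def2-SVP plus 11.6 kcal/mol; the margin is 2.6 kcal/mol, as far as that span reaches from the median; the margin tells how well the one level can stand in for the other in this class, not how accurate either is. For this step the rule yields -73.6 kcal/mol plus 11.6 kcal/mol, that is -62.0 kcal/mol, where ωB97M-V/def2-TZVP gives -61.5 kcal/mol; the difference, 0.5 kcal/mol, is inside the margin.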